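`Cl[C:3]#[N+:5][N-:8]c1ccccc1.C[CH:2]=[CH2:1]`

Two bonds have to be made: C3-C2 forms between the chlorine-bearing carbon of `Cl[C:3]#[N+:5][N-:8]c1ccccc1` and the methyl-bearing carbon of `C[CH:2]=[CH2:1]`, and N8-C1 forms between the nitrogen that carries the phenyl group and the methylene end of the alkene. No bond of either drawn molecule breaks outright. The double bond C2-C1 drops to a single bond. In the drawn reactant C3 is joined to N5 by a triple bond, with a positive formal charge on N5 and a negative one on N8; in the product `C[C@H:2]1[C:3](Cl)=[N:5][N:8](c2ccccc2)[CH2:1]1` both formal charges are gone and C3 is joined to N5 by a double bond. C3, N5 and N8 are three neighbouring atoms of one molecule, C2 and C1 two neighbouring atoms of the other, so the product holds a five-membered ring. The chlorine stays on C3, the phenyl group on N8 and the methyl group on C2, which is a stereocentre in the ring.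

The saddle point and the minima on both sides of it were optimised at B3LYP-D3(BJ)/def2-SVP in the gas phase, and every other level named below is a single point on those structures. How high does the saddle point lie above the two free molecules, and how does that height depend on the level that evaluates it? As a convention, energies are given in electronic energy at B3LYP-D3(BJ)/def2-SVP in the gas phase, unless something else is named, and a barrier is counted from the separated molecules. At the level of the geometries themselves, the calculation finds a 0.2 kcal/mol barrier in electronic energy above the separated molecules at B3LYP-D3(BJ)/def2-SVP in the gas phase. The ring closure comes with a reaction energy in electronic energy between the separate, relaxed molecules of the two sides at B3LYP-D3(BJ)/def2-SVP in the gas phase that comes to -71.2 kcal/mol.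

What do the two single-point levels give on the same structures? The first of them yields a 5.7 kcal/mol barrier in electronic energy above the separated molecules at M06-2X/def2-TZVP//B3LYP-D3(BJ)/def2-SVP in the gas phase. Here, set against B3LYP-D3(BJ)/def2-SVP, M06-2X/def2-TZVP//B3LYP-D3(BJ)/def2-SVP raises the barrier, counted from the separated molecules, by 5.5 kcal/mol, both in electronic energy in the gas phase. For the whole step this level has a reaction energy in electronic energy between the separate, relaxed molecules of the two sides at M06-2X/def2-TZVP//B3LYP-D3(BJ)/def2-SVP in the gas phase that comes to -73.2 kcal/mol. The second single-point level returns a 4.2 kcal/mol barrier in electronic energy above the separated molecules at ωB97M-V/def2-TZVP//B3LYP-D3(BJ)/def2-SVP in the gas phase. In this case, set against B3LYP-D3(BJ)/def2-SVP, ωB97M-V/def2-TZVP//B3LYP-D3(BJ)/def2-SVP raises the barrier, counted from the separated molecules, by 4.0 kcal/mol, both in electronic energy in the gas phase. The step is completed by a reaction energy in electronic energy between the separate, relaxed molecules of the two sides at ωB97M-V/def2-TZVP//B3LYP-D3(BJ)/def2-SVP in the gas phase that comes to -76.4 kcal/mol.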